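`CC[C:3](C)=[N+:5]=[N-:7].C[C:1]#[CH:4]>>CC[C@@:3]1(C)[N:5]=[N:7][C:1](C)=[CH:4]1`

`CC[C:3](C)=[N+:5]=[N-:7].C1CC1[C:1]#[CH:4]>>CC[C@@:3]1(C)[N:5]=[N:7][C:1](C2CC2)=[CH:4]1`

Each of the two reactions drawn here, read from left to right, is a 1,3-dipolar cycloaddition of a diazo compound to an alkyne.

In the methyl member and the cyclopropyl member alike, the diazo compound is the same molecule. Its chain of C3, N5 and N7 carries a formal positive charge on N5 and a formal negative charge on N7, and C3 holds an ethyl group and a methyl group. Each alkyne is terminal: C4 bears a hydrogen, C1 bears the substituent, and a triple bond joins the two atoms. In each member, two bonds form, C3-C4 and N7-C1, and no bond breaks as drawn. C3-N5 drops to a single bond, and C4-C1 is drawn as a double bond in the product. The one group that is changed stands on C1: a methyl group in the methyl member, a cyclopropyl group in the cyclopropyl member. It is bonded directly to C1, an atom that gains a bond, and none of its own bonds changes as drawn. Each product is a ring of five atoms, C3, N5, N7, C1 and C4, with a double bond between N5 and N7. In that ring, C3 holds the ethyl and methyl groups, and C1 holds the changed group.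

Two barriers that lie 1.0 kcal/mol or less apart count as too close to call; the zero of both barriers is the separated molecules; the geometries come from B3LYP-D3(BJ)/def2-SVP for both kinds of energy, the harmonic frequencies from the same level; the level and the medium stay the same throughout: B3LYP-D3(BJ)/def2-SVP, in the gas phase; the free energies are for 298.15 K, each molecule taken as an ideal gas at 1 atm; the free energy, unlike the electronic energy, counts that two separate molecules give up free motion to reach one saddle point.

In electronic energy the barrier is 10.3 kcal/mol for the methyl member and 8.9 kcal/mol for the cyclopropyl member: the two lie 1.4 kcal/mol apart, and the cyclopropyl member has the lower barrier.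

The barriers in free energy are 23.0 kcal/mol for the methyl member and 21.9 kcal/mol for the cyclopropyl member; the cyclopropyl member's is the lower by 1.1 kcal/mol.

Going from electronic energy to free energy, the barrier of the methyl member moves by +12.7 kcal/mol, that of the cyclopropyl member by +13.0 kcal/mol; the cyclopropyl member's barrier less the methyl member's makes a gap of -1.4 kcal/mol before the change and of -1.1 kcal/mol after, a move of 0.3 kcal/mol.

Taking the counted pairs of the class together, 407 pairs of 380 reactions, by size, the median move is 12.9 kcal/mol for a barrier and 0.6 kcal/mol for a gap, and eight gaps of ten move by 1.1 kcal/mol or less; counted over the 282 pairs whose gap is called in electronic energy: the same order in free energy in 237, the other order in 1, too close to call in 44; this pair is among those counted.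

With a further pair of the class in view, carry the gap over from electronic energy to free energy unchanged and allow 1.1 kcal/mol, which covers eight cases of ten; a barrier by itself moves by 12.9 kcal/mol in the median, at least twice as far as a gap (0.6 kcal/mol); these numbers leave aside how near the harmonic treatment comes to the truth.

Worked on this pair: a move of 0.3 kcal/mol, within the allowance of 1.1 kcal/mol; and the order stands: the lower barrier is the cyclopropyl member's in electronic energy and in free energy.

How often such an estimate holds was counted on some computed cases of the class; for further cases it may hold less often.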